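The aldehyde `C[CH:1]=[O:6]` carries a methyl group and a hydrogen on its carbonyl carbon C1, which is double-bonded to O6. The second molecule, `C#[C:3][NH:9]C`, has a nitrogen N9 that bears a methyl group and a hydrogen and is attached to C3, one end of a terminal triple bond. In the product `C#[C:3][O:6][CH:1](C)[NH:9]C` the nitrogen sits on C1 and the oxygen sits on C3.

Which bonds must change to get there? N9-C1 forms and C3-O6 forms, while N9-C3 breaks. C1-O6 drops to a single bond. The four reacting atoms close a ring of four at the transition state.

What would one expect from the structures alone? The forecaster reasoned that the nitrogen would attack the carbonyl carbon as the opening event. It reasoned that this attack would push electron density onto the oxygen, which would then swing onto the alkyne carbon. The forecaster argued that the bond between nitrogen and the alkyne carbon would have to give way as the oxygen arrives. The forecaster pictured a single transition state on a path that would run in two stages. The barrier was expected to be high, since the forecaster thought that the bond to be broken is strengthened by conjugation with the triple bond. The forecaster assumed that the four-membered arrangement and the absence of a medium would add to the cost. The saddle point should therefore lie late, in the forecaster's view.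

Two conventions are needed for following the path. For the energies, energies are given in electronic energy at B3LYP-D3(BJ)/def2-SVP in the gas phase, unless something else is named, and a barrier is counted from the complex of the two partners. For the bonding, the charges are IAO charges and the bond orders are of Wiberg's kind, in the IAO basis.

Where is the top of the path, and how do the three bonds stand there? The thing to look at is the pair of new contacts beside the old nitrogen-carbon bond: at 43% of the stretch of the path in which the bonds change the electronic energy at B3LYP-D3(BJ)/def2-SVP in the gas phase is 46.6 kcal/mol above the complex of the two partners, with N9-C1 at 1.61 Å (bond order 0.75), C3-O6 at 1.86 Å (0.39), N9-C3 at 1.46 Å (0.92).

How high is that? The path's own level yields a barrier of 46.6 kcal/mol in electronic energy above the complex of the two partners at B3LYP-D3(BJ)/def2-SVP in the gas phase. A single-point energy on the same geometries leads to a barrier of 46.0 kcal/mol in electronic energy above the complex of the two partners at ωB97M-V/def2-TZVP//B3LYP-D3(BJ)/def2-SVP in the gas phase. On the height, the blind forecast of 40.0 kcal/mol for the barrier in electronic energy above the complex of the two partners at B3LYP-D3(BJ)/def2-SVP in the gas phase lies 6.6 kcal/mol under the calculated value.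

Where along the bond changes does the saddle point lie? The blind forecast that the transition state would be late does not hold: judged by how far the bond changes have come, the transition state is central.

In what sequence do the two new bonds appear? The forecast that N9-C1 would change before C3-O6 along the path holds: along the path N9-C1 changes before C3-O6. As for the bond that is to be given up, along the path C3-O6 changes before N9-C3.

What remains to be done beyond the top? The bond to watch now is the one from nitrogen to the alkyne carbon, next to the two new bonds: at 75% of the stretch of the path in which the bonds change the electronic energy at B3LYP-D3(BJ)/def2-SVP in the gas phase is 37.8 kcal/mol above the complex of the two partners, with N9-C1 at 1.48 Å (bond order 0.95), C3-O6 at 1.41 Å (0.92), N9-C3 at 1.73 Å (0.52).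

Does the path pass through a minimum between its events? Regarding its shape, the blind forecast that the path would run in two stages holds: the path runs in two stages through a single transition state, with no minimum between them.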